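Both reactants, `C=C(N)[N:2](O)[CH2:9][CH2:3]C` and `C=C(C)[N:2](O)[CH2:9][CH2:3]C`, carry a hydroxy group and a propyl chain on N2. N2 also bears the one group that differs: a 1-aminovinyl group in the first and an isopropenyl group in the second. These two groups differ at the vinyl carbon bonded to N2, which holds an amino group in one and a methyl group in the other. C9 is the chain carbon bonded to N2, and C3 is the next carbon along the chain. In the step, C9-H9 and C9-C3 break, C3-H9 forms, C9-N2 gains double-bond character, and ethane leaves. The varied group sits directly on N2, a reacting atom.

What should such a group do to the step? The forecaster pictured a transition state with carbene character at C9 and iminium character at N2. It reasoned that anything helping N2 give electron density to C9 should ease the step. The forecaster thought that the isopropenyl double bond would share the lone pair of N2. It expected the amino group of the 1-aminovinyl member to saturate its double bond and to free that lone pair for C9. It also expected this amino group to help N2 carry positive charge. The forecaster concluded that the 1-aminovinyl member should have the lower barrier by a real but limited gap.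

The level is ωB97M-V/def2-TZVP//B3LYP-D3(BJ)/def2-SVP in the gas phase and the energies are given in electronic energy, unless something else is named; a barrier is counted from the minimum at the reactant end of the path. The order of the two members: the blind forecast that the 1-aminovinyl member would have the lower barrier holds: the barrier in electronic energy above the minimum at the reactant end of the path at ωB97M-V/def2-TZVP//B3LYP-D3(BJ)/def2-SVP in the gas phase for the isopropenyl member, 81.2 kcal/mol, is higher than that for the 1-aminovinyl member, 79.7 kcal/mol. On the size of the gap, the blind forecast of 2.5 kcal/mol for the gap by which the 1-aminovinyl member would lie below the other, both barriers taken in electronic energy above the minimum at the reactant end of the path at ωB97M-V/def2-TZVP//B3LYP-D3(BJ)/def2-SVP in the gas phase, came out 1.0 kcal/mol too large, which counts as a hit. In the calculation, the barrier in electronic energy above the minimum at the reactant end of the path at ωB97M-V/def2-TZVP//B3LYP-D3(BJ)/def2-SVP in the gas phase of the isopropenyl member lies 1.5 kcal/mol above that of the 1-aminovinyl member.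

What do the two transition states look like? The group stands on N2, and N2 is bonded to C9. The bond to ask about next is C9-C3. Here, C9-C3 at the transition state of the 1-aminovinyl member, 2.25 Å, is shorter than that bond at the transition state of the isopropenyl member, 2.29 Å.

Then comes the hydrogen H9, between C9 and C3. C9-H9 at the transition state of the 1-aminovinyl member, 1.19 Å, is shorter than C3-H9, 1.47 Å, and C3-H9 at the transition state of the isopropenyl member, 1.47 Å, is longer than C9-H9, 1.19 Å. Bond orders are Wiberg bond orders in the IAO basis, at B3LYP-D3(BJ)/def2-SVP. Across the pair, the two members are about the same in the C3-H9 distance, the C9-H9 distance, the share of its change in bond order that C3-H9 has made, the share of its change in bond order that C9-H9 has made and the share of its change in bond order that C9-C3 has made, all at the transition state.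

How do the bonds compare within each member? C9-C3 is further along than C3-H9 at the transition state of the 1-aminovinyl member, and C9-C3 is further along than C9-H9 at the transition state of the 1-aminovinyl member. The other member comes next: at the transition state of the isopropenyl member, C3-H9 is less advanced than C9-C3, and at the transition state of the isopropenyl member, C9-H9 is less advanced than C9-C3. Along the path, the transition state is early in both members.

Where does the step end? The reaction energy in electronic energy between the minima at the two ends of the path at ωB97M-V/def2-TZVP//B3LYP-D3(BJ)/def2-SVP in the gas phase for the 1-aminovinyl member, 45.0 kcal/mol, is lower than that for the isopropenyl member, 48.6 kcal/mol.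

One pair of barriers remains, from the level that supplied the geometries. The calculation also yields a barrier of 73.7 kcal/mol in electronic energy above the minimum at the reactant end of the path at B3LYP-D3(BJ)/def2-SVP in the gas phase for the 1-aminovinyl member. Beside it stands a barrier of 74.7 kcal/mol in electronic energy above the minimum at the reactant end of the path at B3LYP-D3(BJ)/def2-SVP in the gas phase for the isopropenyl member.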